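`C[C:7]#[N+:9][S-:3].C[C:2](c1cccnc1)=[CH2:8]`

Student: Which bonds change in this step, and what can I say about its barrier?

Tutor: Start with the groups at the reacting atoms: C7 carries a methyl group, C2 carries a methyl group and a pyridine ring, and C8 is a methylene end with two hydrogens. The step as drawn is `C[C:7]#[N+:9][S-:3].C[C:2](c1cccnc1)=[CH2:8]>>C[C:7]1=[N:9][S:3][CH2:8][C@@:2]1(C)c1cccnc1`. The step drawn here, read from left to right, is a 1,3-dipolar cycloaddition of a nitrile sulfide to an alkene. The nitrile sulfide is a chain of three atoms, C7, N9 and S3, with a triple bond C7-N9, a formal positive charge on N9 and a formal negative charge on S3. Its partner has the double bond C2-C8, and the pyridine ring is joined to C2 through a ring carbon with one carbon between it and the ring nitrogen. Two bonds form: C7-C2 joins the nitrile carbon to the substituted alkene carbon, and S3-C8 joins the sulfur to the methylene end. C2-C8 drops to a single bond, and C7-N9 is drawn as a double bond in the product. The product carries no formal charges, and its five-membered ring runs through C7, N9, S3, C8 and C2. C2 is drawn there as a stereocentre with four carbon neighbours. A barrier is counted from the separated molecules; every structure stays as optimised in the gas phase; a solvent model changes the energy alone; the level is B3LYP-D3(BJ)/def2-SVP throughout, and the kind of energy is electronic. This step's barrier stands at 4.1 kcal/mol in the gas phase and at 8.7 kcal/mol in a conductor-like polarizable continuum model of acetonitrile, a shift of +4.6 kcal/mol with the change of medium. In the class as counted, 570 steps, the median of the shifts is +2.6 kcal/mol, and +1.7 kcal/mol to +4.4 kcal/mol is the span of eight in ten; this step is one of the counted; it lies above that span. As for a further step of this class, to get the barrier in the conductor-like model of acetonitrile, add 2.6 kcal/mol to the one in the gas phase, the margin being 1.8 kcal/mol (so far does the span reach from its median); the margin is on the shift alone, not on how true the continuum model is; the margin of this class is larger than half of its median shift (1.8 kcal/mol against 2.6 kcal/mol): in eight of ten counted steps the barrier shifts the same way, by +1.7 kcal/mol at one end and +4.4 kcal/mol at the other. Taking this step as the case, 4.1 kcal/mol plus 2.6 kcal/mol is 6.7 kcal/mol; the calculation in the conductor-like model of acetonitrile gives 8.7 kcal/mol, so that 2.0 kcal/mol lies between the two, outside the margin; with nothing added the gap would be 4.6 kcal/mol.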